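Notes to self. Starting structures as drawn: `OCC[C:6](=[O:1])[CH2:9][OH:10]`, and next to it `C[C:14](=O)[N:4](C)[C:8](O)=[O:11]`.

The first reaction starts from a four-carbon chain with three oxygens. C6 is a ketone carbon, double-bonded to O1. On one side of C6 sits C9, a methylene carbon that carries H9, another hydrogen and the hydroxyl group made of O10 and H10. On the other side of C6 runs a two-carbon arm that ends in a second hydroxyl group. Nothing on that arm is labelled and nothing on it changes. The product is `OCC[C@H:6]([OH:1])[CH:9]=[O:10]`. Reading across: C9-H9 breaks and C6-H9 forms, which moves H9 from one carbon to its neighbour. O10-H10 breaks and O1-H10 forms, which moves H10 from the hydroxyl oxygen to the ketone oxygen. C6-O1 drops to a single bond and C9-O10 rises to a double bond. At the end C9 is an aldehyde carbon. C6 carries the former H9 plus a hydroxyl group and is drawn with a defined configuration, having four different partners. What was a hydroxy ketone is now a hydroxy aldehyde: carbonyl and alcohol have swapped carbons. The reacting atoms C6, O1, H10, O10, C9 and H9 form a ring of six at the transition state.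

The second reaction starts from a molecule built around N4. N4 bears three things: a methyl group, an acetyl group attached through its carbonyl carbon C14, and a carboxyl group attached through C8. C8 holds a hydroxyl group and is double-bonded to O11. It is a carbamic acid with methyl and acetyl on nitrogen. The product is `C[C:14](=O)[O:11]/[C:8](O)=[N:4]/C`. C14-N4 breaks and C14-O11 forms: the whole acetyl group hops from nitrogen to the carbonyl oxygen of the carboxyl group. C8-O11 drops to a single bond and C8-N4 rises to a double bond. At the end N4 keeps its methyl group and has a double bond to C8, while C8 carries the hydroxyl group and, through O11, an acetoxy group. The double bond is drawn with a defined geometry. The acetyl group's own carbonyl oxygen, both methyl groups and the hydroxyl group come through as they went in. The reacting atoms C14, N4, C8 and O11 form a ring of four at the transition state.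

Bonds to hydrogen, counted off the drawings. The hydroxy ketone has six on carbon and two on oxygen, and two of these eight are the ones that get swapped. The carbamic acid has six on its two methyl carbons and one on the hydroxyl oxygen, and all seven are bystanders.

Alike, read off the drawings: each reaction has a carbonyl oxygen that takes on a new partner, its double bond going single while a double bond appears elsewhere in the ring. Each closes its reacting atoms into a ring, and each leaves part of the molecule alone. Unlike: in the first reaction two bonds form and two break, in the second one forms and one breaks. What travels is two single hydrogen atoms in the first reaction and a whole acetyl group in the second. The rings have six and four atoms. Nitrogen appears in the second reaction alone. The first reaction trades one carbon-oxygen double bond for another; the second trades a carbon-oxygen double bond for a carbon-nitrogen double bond.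

On what takes part, in the first reaction a hydrogen is among the atoms whose bonds form or break, in the second reaction none is; both start from one molecule and end as one.

The level is ωB97M-V/def2-TZVP on geometries from B3LYP-D3(BJ)/def2-SVP in the gas phase throughout; each barrier is counted from the minimum at the reactant end of the path. Temperature 298.15 K; zero-point and thermal terms from a frequency calculation at B3LYP-D3(BJ)/def2-SVP. For the first reaction, in kcal/mol: 45.7 in electronic energy, 42.1 with zero-point energy, 41.8 as an enthalpy, 42.5 as a free energy (harmonic, 1 atm), 42.4 as a free energy (low modes after Grimme, 1 M). The second reaction's barrier in kcal/mol: electronic energy 43.8; with zero-point energy 41.8; enthalpy 41.9; free energy (harmonic, 1 atm) 41.7; free energy (low modes after Grimme, 1 M) 41.6. Moving the standard state from 1 atm to 1 M leaves both free-energy barriers as they are: in each reaction one species goes in and one saddle point comes out. The low modes' treatment after Grimme moves the first reaction's barrier by -0.1 and the second's by -0.1 kcal/mol in the last step, apart from the standard state.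

Hydrogen shuffle next to acetyl hop: zero-point energy shifts the first reaction's barrier by -3.6 and the second reaction's by -2.0 kcal/mol; 1.6 kcal/mol lies between the two steps, and the lower one is the first reaction's. Counting bonds to hydrogen in the hydroxy ketone and in the carbamic acid leads on to the next point, where the first reaction has eight modes above 2,500 cm-1 in the reactant and six at the saddle point; the second has seven and seven; in both the first count equals the number of bonds to hydrogen atoms. With C9-H9 and O10-H10 the bonds that break, the modes above 2,500 cm-1 move the first reaction's barrier by -9.2 and the second's by -0.3 kcal/mol: the first reaction's part is the lower by 8.9 kcal/mol; all other modes together move the first's by +5.6 and the second's by -1.7 kcal/mol. Across pairs of a hydrogen shuffle and a heavy-atom hop, the zero-point step is the lower where a hydrogen is among the atoms whose bonds form or break, as in 79 of 100 pairs of this kind. The modes above 2,500 cm-1 are the stretches of the bonds to hydrogen; in the first reaction the two bonds to hydrogen that break have no such stretch at the saddle point, and these stretches' zero-point energy comes off the barrier. For the hydroxy ketone and its ring of six reacting atoms, the first reaction's zero-point step, -3.6 kcal/mol, lies between the first and the last tenth of the 1,084 reactions from one molecule with a hydrogen among the atoms whose bonds form or break, whose changing bonds close a ring of six: median -3.9, first and last tenth -5.4 and -2.1 kcal/mol. Likewise with the acetyl hop and its ring of four, the second reaction's zero-point step, -2.0 kcal/mol, lies between the first and the last tenth of the 2,894 reactions from one molecule with no hydrogen among the atoms whose bonds form or break, whose changing bonds close a ring of four: median -1.9, first and last tenth -3.3 and -0.8 kcal/mol. Setting the hydrogen shuffle against the acetyl hop once again, in electronic energy the first reaction's barrier is the higher by 1.9 kcal/mol; in free energy (low modes after Grimme, 1 M) the two lie within 1.0 kcal/mol of each other: the gap has closed to within that mark.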